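Can you walk me through this reaction, from one end of its path to the other: `[H]/N=[C:6](\C)[N:2](C)C(N)N.[H][H]>>[H]/N=[CH:6]\C.C[NH:2]C(N)N`?

Gladly, and we begin with the bonds. C6-Ha forms, N2-Hb forms, Hb-Ha breaks and N2-C6 breaks. So two bonds are made and two are lost, and all four of them are shared among just four atoms: C6, N2, Ha and Hb.

Now read the left side of the arrow. In `[H]/N=[C:6](\C)[N:2](C)C(N)N`, C6 carries a methyl group, a doubly bonded nitrogen that bears a hydrogen, and N2. N2 in turn carries a methyl group and a carbon with two amino groups. The other molecule, `[H][H]`, is plain hydrogen, and its two atoms are Ha and Hb. On the right, Ha is bonded to C6 in `[H]/N=[CH:6]\C`, and Hb is bonded to N2 in `C[NH:2]C(N)N`. The link between C6 and N2 is gone, and each of those two atoms holds one of the hydrogens. At the transition state the reacting atoms form a ring of four atoms.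

That leaves three things open. Where on the path does the transition state lie? How high is it? And do the four bonds change together or one after the other?

For the walk we need two conventions. What follows is electronic energy at B3LYP-D3(BJ)/def2-SVP in the gas phase wherever nothing else is named, with each barrier counted from the complex of the two partners. Alongside that, by bond order is meant the Wiberg bond order in the IAO basis, by charge the IAO charge. At each stop, keep your eye on the same four bonds, with a distance and a bond order for each.

We begin by asking where Ha and Hb stand with respect to C6 and N2. At 26% of the stretch of the path in which the bonds change the electronic energy at B3LYP-D3(BJ)/def2-SVP in the gas phase is 61.4 kcal/mol above the complex of the two partners, with C6-Ha at 1.99 Å (bond order 0.21), N2-Hb at 1.11 Å (0.63), Hb-Ha at 1.38 Å (0.22), N2-C6 at 1.51 Å (0.89).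

Where, then, is the transition state? The transition state lies at 27% of the stretch of the path in which the bonds change. Judged by how far the bond changes have come, the transition state is central.

How high is it? The calculation gives a 61.5 kcal/mol barrier in electronic energy above the complex of the two partners at B3LYP-D3(BJ)/def2-SVP in the gas phase. Beside it stands a 63.6 kcal/mol barrier in electronic energy above the complex of the two partners at ωB97M-V/def2-TZVP//B3LYP-D3(BJ)/def2-SVP in the gas phase.

And how do the bonds compare at that top? At the transition state, Hb-Ha is further along than N2-C6, and N2-Hb is further along than N2-C6 at the transition state.

Do the four bonds change together or one after the other? Along the path the bonds change in one stage. For the two bonds at Hb, along the path Hb-Ha and N2-Hb change together. In numbers, Hb-Ha reaches half of its change at 20% of the stretch of the path in which the bonds change, and N2-Hb reaches half of its change at 22% of that stretch. Now take the link between C6 and N2. Along the path Hb-Ha changes before N2-C6, and along the path C6-Ha changes before N2-C6. For the breaking bond itself, N2-C6 reaches half of its change at 70% of the stretch of the path in which the bonds change.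

Now cross to the other side of the top, and look again at the two hydrogens and at the link between C6 and N2. At 50% of the stretch of the path in which the bonds change the electronic energy at B3LYP-D3(BJ)/def2-SVP in the gas phase is 37.9 kcal/mol above the complex of the two partners, with C6-Ha at 1.17 Å (bond order 0.81), N2-Hb at 1.02 Å (0.87), Hb-Ha at 1.96 Å (0.00), N2-C6 at 1.57 Å (0.78). The point at 50% of that stretch is not the path's end: its energy stands 40.1 kcal/mol above the minimum at the product end of the path. The step comes with a reaction energy in electronic energy between the minima at the two ends of the path at B3LYP-D3(BJ)/def2-SVP in the gas phase that comes to -2.2 kcal/mol.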